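`c1ccc(-[c:5]2nc[cH:4][n:3][n:9]2)cc1.[CH:6]#[CH:2]`

Which bonds are new and which are gone, between which labelled atoms, when this phenyl-substituted triazine meets ethyne? A phenyl group sits on C5, which lies between N9 and the third nitrogen of the six-membered ring; C4 carries one hydrogen and is bonded to N3, and N3 is bonded in turn to N9. The step is drawn as `c1ccc(-[c:5]2nc[cH:4][n:3][n:9]2)cc1.[CH:6]#[CH:2]>>c1ccc(-[c:5]2nc[cH:4][cH:2][cH:6]2)cc1.[N:3]#[N:9]`.

The step drawn here, read from left to right, is a Diels-Alder reaction of a triazine or pyridazine with an alkyne in which dinitrogen leaves in the same kinetic step. From the saddle point the path followed at this level leads down to the aromatic ring and dinitrogen and passes the bicyclic adduct's geometry without stopping at a minimum.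

On the left stand the triazine `c1ccc(-[c:5]2nc[cH:4][n:3][n:9]2)cc1` and ethyne `[CH:6]#[CH:2]`, whose two carbons, C2 and C6, each hold one hydrogen and share a triple bond. On the right stand the phenylpyridine `c1ccc(-[c:5]2[cH:6][cH:2][cH:4]cn2)cc1` and dinitrogen `[N:3]#[N:9]`, the molecule made of N3 and N9. C5-C6 and C4-C2 are the new bonds. C5-N9 and N3-C4 are gone. The two ring positions held by N3 and N9 are taken by C2 and C6, giving a six-membered ring of C5, C6, C2, C4, the unlabelled carbon and the nitrogen.

Electronic energies in the gas phase are used throughout; only the level of the energy changes: the geometries are those of B3LYP-D3(BJ)/def2-SVP; a reaction energy is the difference between the separate, relaxed molecules of the two sides. At M06-2X/def2-TZVP this step's reaction energy is -100.2 kcal/mol; at ωB97M-V/def2-TZVP it is -100.8 kcal/mol: the reaction energy shifts by -0.6 kcal/mol. Over 156 counted steps of this class, the median shift is -1.3 kcal/mol, with eight of ten between -2.0 kcal/mol and -0.8 kcal/mol; this step, one of those counted, lies over that span. On a further step of the class, take 1.3 kcal/mol off its reaction energy at M06-2X/def2-TZVP to estimate the one at ωB97M-V/def2-TZVP, usually to within 0.7 kcal/mol, that span's farthest reach from its median; it is the shift's spread that the margin measures: how near either level comes to the true value is another matter. Worked on this step, -100.2 kcal/mol less 1.3 kcal/mol makes -101.5 kcal/mol; the calculation at ωB97M-V/def2-TZVP has -100.8 kcal/mol; the difference, 0.7 kcal/mol, is inside the margin; a step beyond the span's end nearer the median can still lie inside the margin, which is the span's longer side.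

How often such an estimate holds was counted on some computed cases of the class; for further cases it may hold less often.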